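`COc1ccc(-[n:5]2[n:2][cH:3][n:7][n:6]2)cc1>>COc1ccc([N-:5][N+:2]#[CH:3])cc1.[N:7]#[N:6]`

`CC[n:5]1[n:2][cH:3][n:7][n:6]1>>CC[N-:5][N+:2]#[CH:3].[N:7]#[N:6]`

As drawn, from left to right, either reaction is a loss of dinitrogen from a 2-substituted tetrazole to a nitrile imine.

What stays the same in the 4-methoxyphenyl member and the ethyl member is the ring that comes apart and the way it is cut. Each starts from a five-membered ring of four nitrogens and one carbon, and that carbon carries a hydrogen. Walking round the ring, N5 is bonded to N2, N2 to C3, C3 to N7, N7 to N6, and N6 back to N5. Two bonds break, C3-N7 and N5-N6, and the drawing shows no bond between new partners. The N6-N7 pair leaves the ring and is drawn as the triple bond of dinitrogen. The open chain left behind runs from C3 through N2 to N5: C3-N2 is drawn as a triple bond, C3 keeps its hydrogen, N2 has a formal positive charge and N5 a formal negative charge. The one group that changes stands directly on N5, a reacting atom. In the 4-methoxyphenyl member it is a benzene ring, bonded to N5 through one ring carbon, with the methoxy group on the opposite ring carbon. In the ethyl member it is an ethyl group, bonded to N5 through its methylene carbon. The products of each reaction are dinitrogen and the nitrile imine bearing that group.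

Each structure is the one optimised at B3LYP-D3(BJ)/def2-SVP, whatever the level of its energy; the zero of both barriers is the reactant at its lowest located minimum; all barriers here are electronic energies in the gas phase; which barrier is the lower is said only for gaps over 1.0 kcal/mol.

The 4-methoxyphenyl member comes to a barrier of 48.3 kcal/mol at M06-2X/def2-TZVP, the ethyl member to one of 52.6 kcal/mol; between the two lies a gap of 4.3 kcal/mol, the 4-methoxyphenyl member being the lower.

The barriers at ωB97M-V/def2-TZVP are 49.2 kcal/mol for the 4-methoxyphenyl member and 53.0 kcal/mol for the ethyl member: the two lie 3.8 kcal/mol apart, and the 4-methoxyphenyl member has the lower barrier.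

The 4-methoxyphenyl member's barrier moves by +0.9 kcal/mol from M06-2X/def2-TZVP to ωB97M-V/def2-TZVP, the ethyl member's by +0.4 kcal/mol: the gap (the ethyl member's barrier less the 4-methoxyphenyl member's) goes from +4.3 kcal/mol to +3.8 kcal/mol and so moves by 0.5 kcal/mol.

For the 46 pairs counted in this class, which 46 reactions make up, by size, the median move is 0.9 kcal/mol for a barrier and 0.2 kcal/mol for a gap, and eight gaps of ten move by 0.6 kcal/mol or less; counted over the 30 pairs whose gap is called at M06-2X/def2-TZVP: the same order at ωB97M-V/def2-TZVP in 28, the other order in none, too close to call in 2; the count holds this pair too.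

Turning to a further pair of the class, the gap at ωB97M-V/def2-TZVP is estimated as the gap at M06-2X/def2-TZVP, plus or minus 0.6 kcal/mol in eight cases of ten; a barrier by itself moves by 0.9 kcal/mol in the median, at least twice as far as a gap (0.2 kcal/mol); the 0.6 kcal/mol comes from the spread of the gaps' moves and holds nothing of the error of either level.

With 0.5 kcal/mol, the move of this pair's gap lies within the 0.6 kcal/mol that eight of ten keep; the pair's order holds: the 4-methoxyphenyl member has the lower barrier at M06-2X/def2-TZVP and at ωB97M-V/def2-TZVP.

How often such an estimate holds was counted on some computed cases of the class; for further cases it may hold less often.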